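How far, and which way, is the barrier of the step `C1CC1[N+:3](=[CH2:9])[O-:8].C/[CH:2]=[CH:5]/C=O>>C[C@H:2]1[CH2:9][N:3](C2CC2)[O:8][C@@H:5]1C=O` corrected, and what margin does a further step of its class need? The ring of reacting atoms at the saddle point has five atoms: C9, N3, O8, C5 and C2. The step drawn here, read from left to right, is a 1,3-dipolar cycloaddition of a nitrone to an alkene. The nitrone is the molecule with the cyclopropyl group on N3: N3 carries a positive formal charge and a double bond to the methylene carbon C9, and O8, singly bonded to N3, carries a negative formal charge. The alkene is an aldehyde with a trans double bond C2-C5; C2 bears a methyl group and C5 a formyl group. Two bonds form: C9-C2 joins the methylene end of the nitrone to the methyl-bearing alkene carbon, and O8-C5 joins the nitrone oxygen to the formyl-bearing carbon. C9-N3 drops to a single bond, and C2-C5 drops to a single bond. The transition state is endo, with formyl as the reference group, and s-cis. The product is an isoxazolidine with neutral N3 and O8, a methyl-bearing stereocentre at C2 and a formyl-bearing stereocentre at C5. B3LYP-D3(BJ)/def2-SVP, gas phase, for energies, geometries and harmonic frequencies alike; in this class two molecules meet at the saddle point, and both barriers count from the separated molecules. The energy that vibrations keep at absolute zero, the zero-point energy, differs between starting point and saddle point: that difference is added to the electronic barrier. The electronic barrier of this step, 6.5 kcal/mol, becomes 8.2 kcal/mol with zero-point energy: the correction amounts to +1.7 kcal/mol. Over 319 counted steps of the class: a median correction of +1.6 kcal/mol, +1.2 kcal/mol to +1.9 kcal/mol for four in five; this step's correction lies inside that range. For a further step of the class: its electronic barrier plus 1.6 kcal/mol, margin 0.4 kcal/mol: enough in at least four of five counted steps. The rule's answer for this step is 8.1 kcal/mol, the calculated barrier 8.2 kcal/mol; they part by 0.1 kcal/mol: inside the margin.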